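Question: for the loss of ethyne from `C#[C:7][C:9](=C)/[N:2]=[CH:1]/C`, where on the path does the transition state lie, in what sequence do the bonds change, and how high is the barrier?

The structures come first. The reactant `C#[C:7][C:9](=C)/[N:2]=[CH:1]/C` is an imine. Its imine carbon C1 carries a methyl group and the hydrogen H1, and it is doubly bonded to the nitrogen N2. N2 is singly bonded to C9. C9 bears a terminal methylene group through a double bond, and it bears an ethynyl group through C7. The products are `C=[C:9]=[N+:2]=[C-:1]C` and `C#[CH:7]`. In the first, N2 is drawn with a formal positive charge and C1 with a formal negative charge, and the methylene group still sits on C9. In the second, C7 carries the former H1. Reading reactant against products, C1-H1 breaks, C9-C7 breaks, and C7-H1 forms. The atoms involved are H1, C1, N2, C9 and C7.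

What would one expect from the drawings alone? The forecaster reasoned that H1 has to cross from C1 to C7 within a tight cycle of those atoms. It reasoned that the charged cumulene should be much less stable than the conjugated reactant, and that ethyne should bring no special gain. The forecaster concluded that the step should cost much energy and that the transition state should therefore be late. From the same grounds it expected a very high barrier. On the sequence, the forecaster pictured two stages through one saddle point. It thought that C9-C7 would stretch and weaken at the start, with acetylide-like character growing at C7. The forecaster expected H1 to complete its jump only afterwards, so that C7-H1 would form largely once the carbon-carbon bond was gone.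

Now along the computed path, with two conventions stated once. For the energies, what follows is electronic energy at B3LYP-D3(BJ)/def2-SVP in the gas phase wherever nothing else is named, with each barrier counted from the minimum at the reactant end of the path. For the bonds, the bond orders are of Wiberg's kind, in the IAO basis.

The place to look at the start of the stretch is H1, between its old partner and its new one, and the link from C9 to the ethynyl group. In the calculation, 1% into the stretch of the path in which the bonds change, the electronic energy at B3LYP-D3(BJ)/def2-SVP in the gas phase stands at 20.4 kcal/mol above the minimum at the reactant end of the path; C7-H1 is 1.93 Å long (bond order 0.06), C1-H1 is 1.13 Å long (0.87), C9-C7 is 1.52 Å long (1.01).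

How do the two bonds to H1 relate? Along the path C1-H1 and C7-H1 change together. The carbon-carbon bond can then be set against the new bond to hydrogen: the blind forecast that C9-C7 would change before C7-H1 along the path does not hold: along the path C9-C7 lags behind C7-H1. As to the number of stages, the forecast that the path would run in two stages does not hold: the path has a single stage.

Next, look close to the top of the profile, again at H1 and at the distance between C9 and C7. There, 74% into the stretch of the path in which the bonds change, the electronic energy at B3LYP-D3(BJ)/def2-SVP in the gas phase stands at 75.8 kcal/mol above the minimum at the reactant end of the path; C7-H1 is 1.12 Å long (bond order 0.83), C1-H1 is 1.99 Å long (0.11), C9-C7 is 2.20 Å long (0.23).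

Where does the saddle point stand among these changes? The blind forecast that the transition state would be late holds: judged by how far the bond changes have come, the transition state is late.

What remains is the height. The path has a barrier in electronic energy above the minimum at the reactant end of the path at B3LYP-D3(BJ)/def2-SVP in the gas phase that comes to 76.0 kcal/mol. A single-point energy on the same geometries yields a barrier in electronic energy above the minimum at the reactant end of the path at ωB97M-V/def2-TZVP//B3LYP-D3(BJ)/def2-SVP in the gas phase that comes to 83.2 kcal/mol. On the height, the blind forecast of 60.0 kcal/mol for the barrier in electronic energy above the minimum at the reactant end of the path at B3LYP-D3(BJ)/def2-SVP in the gas phase came out 16.0 kcal/mol too low.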